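Look at the groups on the reacting atoms in this reaction, drawn with its labels: `CC(=O)O/[CH:6]=[CH:8]/[CH:5]=[CH:9]/C.N#C[C:2]#[CH:7]>>CC(=O)O[C@H:6]1[CH:8]=[CH:5][C@@H:9](C)[C:2](C#N)=[CH:7]1`. As drawn, from left to right, this step is a Diels-Alder reaction with an alkyne as the dienophile.

What is the first molecule, `C/[CH:9]=[CH:5]/[CH:8]=[CH:6]/OC(C)=O`? It is an open chain of five carbons with two double bonds, C6-C8 and C5-C9, both drawn trans and joined by the single bond C5-C8. At one end of the diene, C6 bears one hydrogen and the oxygen of an acetoxy group. At the other end, C9 bears one hydrogen and a methyl group. The inner atoms, C8 and C5, bear one hydrogen each.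

And the second molecule, `[CH:7]#[C:2]C#N`? This is cyanoacetylene, a terminal alkyne. Its triple bond C2-C7 has a hydrogen on C7 and a cyano group on C2.

Which bonds have to change? Two new carbon-carbon bonds form. C9-C2 joins the methyl-bearing end of the diene to the cyano-bearing alkyne carbon, and C6-C7 joins the acetoxy-bearing end to the alkyne carbon with the hydrogen. Within the diene, C5-C8 rises to a double bond, while C9-C5 and C8-C6 each drop to a single bond. In the alkyne, C2-C7 drops from a triple to a double bond. The bonds of the ester group and the triple bond of the cyano group stay as drawn.

What do you get? The product is `CC(=O)O[C@H:6]1[CH:8]=[CH:5][C@@H:9](C)[C:2](C#N)=[CH:7]1`, a six-membered carbon ring with two double bonds, C5-C8 and C2-C7. Its new stereocentres are C6, with the acetoxy group and a hydrogen, and C9, with the methyl group and a hydrogen.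

Barriers from the separated molecules, in electronic energy, in the gas phase, on geometries optimised at B3LYP-D3(BJ)/def2-SVP. 10.7 kcal/mol at B3LYP-D3(BJ)/def2-SVP, 17.9 kcal/mol at ωB97M-V/def2-TZVP: this step's barrier moves by +7.2 kcal/mol between the two. That move has a median of +5.5 kcal/mol in its class (78 steps computed alike) and runs from +3.9 kcal/mol to +7.8 kcal/mol in eight of ten: this step lies inside that span. What to allow for on a next step of this class computed alike: 2.3 kcal/mol around the barrier at B3LYP-D3(BJ)/def2-SVP with the class's median added, as in eight of ten or more of these steps. For this step too the sum came within the allowance: 16.2 kcal/mol, 1.7 kcal/mol from its barrier at ωB97M-V/def2-TZVP; without the median added the miss is 7.2 kcal/mol; this step is itself among the 78 steps counted.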